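`FC(F)[C:1](C(F)F)=[O+:4][O-:5].[OH2:2]`

The carbon C1 carries two difluoromethyl groups and bears no hydrogen. Each of these groups holds two fluorine atoms and one hydrogen atom on the carbon attached to C1. C1 is doubly bonded to O4, which has a formal positive charge and a single bond to O5, and O5 has a formal negative charge. The other reactant is water, with O2 bonded to H2 and to a second hydrogen. The reaction as drawn is `FC(F)[C:1](C(F)F)=[O+:4][O-:5].[OH2:2]>>FC(F)[C:1](C(F)F)([O:4][OH:5])[OH:2]`. As drawn, from left to right, this step is a gas-phase addition of the O-H bond of a single water or alcohol molecule across a carbonyl oxide.

On the product side, C1 has four single bonds: two to the difluoromethyl groups, one to O2 and one to O4. O4 remains joined to O5, and O5 now carries the former H2. The fluorine atoms and the carbon-hydrogen bonds of the two groups stay as they are in the drawing. The structures therefore ask for two new bonds and one lost: C1-O2 forms, O5-H2 forms and O2-H2 breaks. O2 exchanges H2 for C1, and H2 passes to O5. In the same step, C1-O4 drops to a single bond, and the formal charges on O4 and O5 are gone.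

The level is B3LYP-D3(BJ)/def2-SVP in the gas phase and the energies are given in electronic energy, unless something else is named; a barrier is counted from the complex of the two partners. By bond order is meant the Wiberg bond order in the IAO basis. Three distances describe the change, those of C1-O2, O5-H2 and O2-H2. At 25% of the stretch of the path in which the bonds change the electronic energy at B3LYP-D3(BJ)/def2-SVP in the gas phase is 2.7 kcal/mol above the complex of the two partners, with C1-O2 at 2.13 Å (bond order 0.23), O5-H2 at 1.70 Å (0.15), O2-H2 at 1.01 Å (0.73).

Where does the transition state lie on this stretch of the path? The transition state comes at 32% of the stretch of the path in which the bonds change. The calculation gives this saddle point a barrier of 2.9 kcal/mol in electronic energy above the complex of the two partners at B3LYP-D3(BJ)/def2-SVP in the gas phase. Beside it stands a barrier of 3.6 kcal/mol in electronic energy above the complex of the two partners at ωB97M-V/def2-TZVP//B3LYP-D3(BJ)/def2-SVP in the gas phase. How far have the three bonds come at that point, measured by bond order? The three forming and breaking bonds have made 20% of their change in bond order at the transition state, on average: by that measure (under 40% early, over 60% late) it is early; where it lies on the way, in per cent of the stretch, is another measure. At the transition state, which of the two bonds to H2 has come further? At the transition state, O5-H2 and O2-H2 are about equally far along. And along the whole path, do O5-H2 and O2-H2 change one after the other or together? Along the path O5-H2 and O2-H2 change together. At what point of the stretch does each of the three bonds reach the midpoint of its change? C1-O2 reaches half of its change at 50% of the stretch of the path in which the bonds change, O5-H2 reaches half of its change at 50% of that stretch and O2-H2 reaches half of its change at 51% of that stretch. The path runs in one stage.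

The atoms to look at once more are C1, O2, O5 and H2. At 97% of the stretch of the path in which the bonds change the electronic energy at B3LYP-D3(BJ)/def2-SVP in the gas phase is 40.3 kcal/mol below the complex of the two partners, with C1-O2 at 1.43 Å (bond order 0.95), O5-H2 at 0.98 Å (0.80), O2-H2 at 1.85 Å (0.07). The point at 97% of that stretch is not the path's end: its energy stands 4.9 kcal/mol above the minimum at the product end of the path. The step has a reaction energy of -45.2 kcal/mol in electronic energy between the minima at the two ends of the path at B3LYP-D3(BJ)/def2-SVP in the gas phase.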